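What changes in `CO[B:8](OC)[C:7](C)(C)[C:2](C#N)=[O:1]>>CO[B:8](OC)[O:1][C:2](C#N)=[C:7](C)C`, and how far does its barrier depend on the calculation behind it?

Start with the bonds: B8-O1 has to form and B8-C7 has to break. As drawn, from left to right, this step is a 1,3-shift of boron from carbon to oxygen in an alpha-boryl ketone.

Now look at what surrounds those atoms in the reactant. Boron B8 carries two methoxy groups, and its third neighbour is C7. Besides B8 and C2, C7 bears two methyl groups. C2 is the carbonyl carbon: it is double-bonded to O1, and its remaining substituent is the cyano group. O1 has no other neighbour at the start. The molecule is an open chain, and nothing in the drawing carries a formal charge.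

In the product, the new link is B8-O1, which places B8 on three oxygen atoms and gives O1 a bond to boron as well as to C2. C7-C2 rises to a double bond, and C2-O1 drops to a single bond. C7 now bears its two methyl groups and the double bond, with boron gone from it, while C2 bears O1, the cyano group and the double bond.

Barriers from the reactant at its lowest located minimum, in electronic energy, in the gas phase, on geometries optimised at B3LYP-D3(BJ)/def2-SVP. At M06-2X/def2-TZVP this step's barrier is 30.3 kcal/mol, at ωB97M-V/def2-TZVP 30.7 kcal/mol: a move by +0.4 kcal/mol. The 88 steps of its class computed alike show +0.5 kcal/mol in the median for that change, eight of ten between +0.1 kcal/mol and +1.0 kcal/mol: this step lies inside that span. A small median move, +0.5 kcal/mol: the allowance is what to mind; the barrier at ωB97M-V/def2-TZVP of a next step computed alike is estimated by its barrier at M06-2X/def2-TZVP with the class's median added, give or take 0.5 kcal/mol: no fewer than eight of ten counted steps lay within the allowance. If nothing is added, this step's barrier at M06-2X/def2-TZVP is 0.4 kcal/mol off the one at ωB97M-V/def2-TZVP; with the median added the sum reads 30.8 kcal/mol and misses by 0.1 kcal/mol: within the allowance. The 88 steps counted include this step.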